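`Clc1ccc(/[CH:1]=[S+:7]/[O-:8])cc1.C[C:6]#[C:2]C(F)F`

A para-chlorophenyl ring and one hydrogen sit on C1, a methyl group on C6 and a difluoromethyl group on C2 in the step drawn as `Clc1ccc(/[CH:1]=[S+:7]/[O-:8])cc1.C[C:6]#[C:2]C(F)F>>C[C:6]1=[C:2](C(F)F)[O:8][S:7][C@H:1]1c1ccc(Cl)cc1`. The step drawn here, read from left to right, is a 1,3-dipolar cycloaddition of a sulfine (a thiocarbonyl oxide) to an alkyne.

What does each molecule bring? In `Clc1ccc(/[CH:1]=[S+:7]/[O-:8])cc1`, C1 is double-bonded to S7, and S7 carries O8 through a single line. S7 bears a formal positive charge and O8 a formal negative charge. The three atoms make a chain, with sulfur in the middle, carbon at one end and oxygen at the other. In `C[C:6]#[C:2]C(F)F`, C6 and C2 are joined by a triple bond, and neither alkyne carbon carries a hydrogen.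

Which ends meet? Two bonds form. C1-C6 joins the carbon end of the chain to the alkyne carbon that bears the methyl group. O8-C2 joins the oxygen end to the alkyne carbon that bears the difluoromethyl group.

What becomes of the bonds already present? C1-S7 drops to a single bond. C6-C2 goes from a triple to a double bond. S7 and O8 stay joined, drawn with a single line on both sides of the arrow, and their formal charges are gone from the drawing.

What is new in the product? `C[C:6]1=[C:2](C(F)F)[O:8][S:7][C@H:1]1c1ccc(Cl)cc1` holds a new ring of five atoms, with sulfur and oxygen as neighbours and the double bond C6-C2 inside it. C1 now bears four different substituents and is a stereocentre, and C2 now bears O8.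

Barriers from the complex of the two partners, in electronic energy, in the gas phase, on geometries optimised at B3LYP-D3(BJ)/def2-SVP. +7.4 kcal/mol: by so much this step's barrier moves from B3LYP-D3(BJ)/def2-SVP, 17.5 kcal/mol, to ωB97M-V/def2-TZVP, 24.9 kcal/mol. Among the 46 steps of its class computed alike the median move is +6.8 kcal/mol; between +5.6 kcal/mol and +7.6 kcal/mol lie eight of ten: this step lies inside that span. Add the class's median to a barrier at B3LYP-D3(BJ)/def2-SVP: in eight of ten or more of these steps the sum lay within 1.2 kcal/mol of the barrier at ωB97M-V/def2-TZVP; on a next step of the class allow for as much. For this step too the sum came within the allowance: 24.3 kcal/mol, 0.6 kcal/mol from its barrier at ωB97M-V/def2-TZVP; taken as it is, the barrier at B3LYP-D3(BJ)/def2-SVP misses that at ωB97M-V/def2-TZVP by 7.4 kcal/mol; this step is itself among the 46 steps counted.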